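A: The forecaster had the structures, the bonds that change, the level and the medium, and it had no number of the calculation. This is what lay before it: `[O-:9][C@@](/C(COC(C)=O)=C/[C@@H]1[C@H](CC[C@]2(COC(=O)[C@H]21)O)C(C)C)([NH+:3]1CCCC1)OCC(F)(F)F.c1cc[nH:6][c:1](=[O:10])c1>>O(CC(F)(F)F)[C@]([OH:9])(/C(COC(=O)C)=C/[C@@H]1[C@@H](C(C)C)CC[C@@]2(O)COC([C@H]21)=O)[N:3]1CCCC1.c1cc[n:6][c:1]([OH:10])c1`

B: What can be read off that drawing?

A: The substrate carries a formal minus charge on O9 and a formal plus charge on N3, and both atoms sit on one carbon. N3 bears H3. The pyridone has H6 on N6 and O10 on C1.

B: Which bonds change?

A: Two bonds form, O9-H6 and H3-O10, and two break, N3-H3 and N6-H6. O10-C1 is a double bond in the pyridone and falls to a single bond in the product. The step is a proton relay by way of 2-pyridone which converts a zwitterionic tetrahedral adduct into the neutral one.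

B: What did the forecaster make of those charges?

A: The forecaster reasoned that separated charges on atoms bound to the same carbon should be poorly stabilised in the gas phase. It thought that neutralising them should release a great deal of energy. The forecaster pictured the pyridone bridging the two polar sites in a roomy ring.

B: And the barrier?

A: The forecaster inferred its barrier from these points.

B: What about the geometry around H3?

A: The forecaster assumed that a negative charge developing on O10 should pull H3 from N3. It reasoned that the strong release of energy should keep H3 closer to N3 than to O10 at the saddle. It expected N3-H3 to be appreciably stretched all the same.

B: Then let us turn to the calculation. What stands behind its numbers?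

A: The neural network potential OrbMol v2 provided geometries and energies. Energies are gas-phase electronic energy, counted from the minimum at the start of the path; in that minimum the molecules form one complex.

B: What about the step as a whole?

A: For the whole step the computation shows a reaction energy of -2.0 kcal/mol between the path's two minima, the products staying together as one complex. At this level and between these minima, the step releases less energy than the forecaster expected.

B: How high is the climb?

A: The climb comes out as a barrier of 6.9 kcal/mol. The blind guess of 3.0 kcal/mol for the barrier came out 3.9 kcal/mol too low. The start is one located arrangement of the partners, in one conformer, which need not be the lowest.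

B: Now the saddle point. What do you mean when you speak of the bonds there?

A: The Wiberg bond orders stem from GFN2-xTB. Take the proton H6. Around it the calculation places N6-H6 at 1.05 Å at the path's start and N6-H6 at 1.35 Å in the transition state. On the oxygen side stand O9-H6 at 1.15 Å at the saddle point and O9-H6 at 0.99 Å at the path's product end. The two bonds to H6 carry a bond order of 0.50 for O9-H6 at the transition state and a bond order of 0.36 for N6-H6.

B: And the carbon-oxygen bond of the pyridone?

A: The pyridone part shows a bond order of 1.38 for O10-C1.

B: That leaves H3.

A: The two bonds to H3 carry a bond order of 0.68 for N3-H3 and a bond order of 0.21 for H3-O10.

B: What are the lengths of the bond that breaks?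

A: The optimised structures have N3-H3 at 1.05 Å in the path's first minimum and N3-H3 at 1.11 Å at the transition state. The guess of 1.18 Å for N3-H3 lay 0.07 Å too long.

B: And the bond that forms at O10?

A: The computed geometries put H3-O10 at 1.46 Å in the transition structure and H3-O10 at 1.00 Å at the end of the path. The blind guess of 1.38 Å for H3-O10 in the transition structure turned out 0.08 Å too short. The potential aims to copy ωB97M-V with def2-TZVPD. A fit to DFT on related steps lowered the energy of the saddle point by three tenths of a kcal/mol. Electronic energies contain no zero-point energy, and a hydrogen moves in this step.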